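`C[C:4]([O:5][C@H:6](c1cccc(C#N)c1)[CH:1]=[CH2:7])=[CH2:8]`

I take the drawing as it stands. C6 carries an aryl ring with a cyano group in the meta position. C6 is also bonded to O5 and to C1. C1 is doubly bonded to the methylene end C7. On the far side of O5 sits C4. C4 carries a methyl group and is doubly bonded to the methylene end C8. The step is `C[C:4]([O:5][C@H:6](c1cccc(C#N)c1)[CH:1]=[CH2:7])=[CH2:8]>>C[C:4](=[O:5])[CH2:8][CH2:7]/[CH:1]=[CH:6]/c1cccc(C#N)c1`. The step drawn here, read from left to right, is a Claisen-type [3,3]-sigmatropic rearrangement of an allyl vinyl or allyl aryl ether, sulfide or amine.

Which bonds change? C8-C7 forms. O5-C6 breaks. C4-O5 rises to a double bond and C6-C1 rises to a double bond. C8-C4 drops to a single bond and C1-C7 drops to a single bond. At the transition state the reacting atoms form a ring of six atoms, in a boat.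

Now I ask what the structures led the forecaster to. The forecaster reasoned that the change would be pericyclic and concerted. It expected a single transition state and so a path in one stage. The forecaster reasoned that the aryl group on C6 would delocalize positive charge as the carbon-oxygen bond stretches. It reasoned that the oxygen lone pairs would push toward carbonyl character too. O5-C6 should then change earlier than C8-C7. The forecaster thought that the methyl group on C4 would lower the barrier a little. The forecaster judged that the boat would sit above a chair path in energy. It pictured both bonds as partial at the saddle point. The transition state should then be midway between the two ends, neither early nor late.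

Now I follow the path. The level is B3LYP-D3(BJ)/def2-SVP in the gas phase, the energies are given in electronic energy and a barrier is counted from the minimum at the reactant end of the path, unless something else is named. By bond order is meant the Wiberg bond order in the IAO basis, by charge the IAO charge.

I watch C8-C7 and O5-C6. 1% into the stretch of the path in which the bonds change, the electronic energy at B3LYP-D3(BJ)/def2-SVP in the gas phase stands at 14.6 kcal/mol above the minimum at the reactant end of the path; C8-C7 is 2.93 Å long (bond order 0.02), O5-C6 is 1.49 Å long (0.85).

Where does the transition state lie? The transition state is reached at 39% of the stretch of the path in which the bonds change.

How high is that saddle point? The calculation arrives at a barrier that comes to 32.9 kcal/mol in electronic energy above the minimum at the reactant end of the path at ωB97M-V/def2-TZVP//B3LYP-D3(BJ)/def2-SVP in the gas phase. The figure for the path itself is a barrier that comes to 25.6 kcal/mol in electronic energy above the minimum at the reactant end of the path at B3LYP-D3(BJ)/def2-SVP in the gas phase. The blind forecast of 30.0 kcal/mol for the barrier in electronic energy above the minimum at the reactant end of the path at B3LYP-D3(BJ)/def2-SVP in the gas phase lies 4.4 kcal/mol over the calculated value.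

On position, the blind forecast that the transition state would be central holds: the two forming and breaking bonds have made 40% of their change in bond order at the transition state, on average: by that measure (under 40% early, over 60% late) it is central; where it lies on the way, in per cent of the stretch, is another measure.

Which bond moves first, O5-C6 or C8-C7? The blind forecast that O5-C6 would change before C8-C7 along the path holds: along the path O5-C6 changes before C8-C7. Now each bond on its own: O5-C6 has made half of its change by 34% of the stretch of the path in which the bonds change, and C8-C7 has made half of its change by 61% of that stretch. At the saddle point, O5-C6 is further along than C8-C7 at the transition state.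

How many stages does the path have? The blind forecast that the path would run in one stage holds: the path runs in one stage.

I go back to C8-C7 and O5-C6. 75% into the stretch of the path in which the bonds change, the electronic energy at B3LYP-D3(BJ)/def2-SVP in the gas phase stands at 12.8 kcal/mol above the minimum at the reactant end of the path; C8-C7 is 2.07 Å long (bond order 0.69), O5-C6 is 2.31 Å long (0.08). At 75% of that stretch the path is not yet at its end: the energy there lies 37.0 kcal/mol above the minimum at the product end of the path. The step has a -24.2 kcal/mol reaction energy in electronic energy between the minima at the two ends of the path at B3LYP-D3(BJ)/def2-SVP in the gas phase.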